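`c1ccc(cc1)C[CH2:1][C@:7]1([C@H:5]([CH2:4][CH2:3][CH2:2][CH2:8]1)[NH:6]S(=O)(c1ccccc1)=O)[OH:9]`

From the phenyl ring on the sulfonyl sulfur, the drawing leads through N6 to C5, a member of an all-carbon ring. C5 is bonded to C7, which carries O9 with its hydrogen H9, and also C1, the start of a chain ending in another phenyl ring. The moving part is the ring itself, C5-C4-C3-C2-C8-C7. The step is a cyclohexane ring moving out of its chair. In the chair, N6 on C5 is equatorial, O9 on C7 is equatorial and C1 on C7 is axial. Whether this chair is the lower of the two was not computed. The source of both energies and geometries is OrbMol v2, a neural network potential.

The forecaster took the bare cyclohexane ring as its baseline, with a crest resembling a half-chair on the way out of the chair and a twist-boat well above the chair. It reasoned that the axial phenylethyl chain suffered syn-axial contacts with ring hydrogens in the chair, and that twisting moved this chain to a splayed position, releasing some strain at the end state and easing the crest a little. Against this it weighed the equatorial hydroxyl on C7 and the equatorial nitrogen N6 on C5, which it placed gauche, with a hydrogen bond likely from the hydroxyl to the nitrogen or a sulfonyl oxygen. The path had to change the torsion about the C5-C7 bond, and it judged that flattening there near the crest strained that contact and penalised eclipsing at the crowded carbon C7. In the twist-boat, it thought, the ring probably kept a gauche relation and most of the hydrogen bond, while the bulky arms stayed folded with the aromatic rings still in dispersion contact. It therefore forecast a barrier near that of the parent ring, perhaps just above it, and an end state somewhat less unfavourable than in the plain ring.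

From the chair the ring passes to a twist-boat. The potential mimics ωB97M-V in def2-TZVPD. C7-O9 turns as well on the way. Counting starts at the first minimum, with gas-phase electronic energy, unless noted. The ring passes over a saddle point 11.6 kcal/mol above the start in electronic energy. One initial conformer stands behind the barrier. The calculation also gives 11.2 kcal/mol as the free energy of activation at 298 K (Grimme's treatment of low modes). On the barrier in electronic energy the forecaster offered 10.5 kcal/mol, which is 1.1 kcal/mol too low. The ring's puckering amplitude goes from 0.57 Å in the chair to 0.61 Å at the transition state and to 0.77 Å in the twist-boat. The twist-boat faces a barrier of 3.9 kcal/mol in electronic energy for the way back. The second minimum sits 7.7 kcal/mol above the first in electronic energy. For end minus start in electronic energy the forecast stood at 5.0 kcal/mol, 2.7 kcal/mol too low. In free energy at 298 K, end minus start is 7.3 kcal/mol. The opposite chair lies beyond this step and was left out.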